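The forecaster saw the two drawn reactants, the two drawn products, the list of bonds that change and the method that was to be used, and no number from the calculation. The reactants are `C[C:6](N)=[O:8]` and `C[CH2:1][NH:2][OH:3]`; the products are `C[C:6](N)([OH:8])[CH2:1]C` and `[O:3]=[NH:2]`. Reading the drawings side by side, C1-C6 forms and H3-O8 forms, while C1-N2 breaks and O3-H3 breaks; N2-O3 rises to a double bond and C6-O8 drops to a single bond. In the reactant C6 carries a methyl group, an amino group and the doubly bonded O8. In the product it carries four single bonds, one of them to the ethyl carbon C1. C1 is a methylene carbon with a methyl group on it in both drawings.

The forecaster reasoned that C1 is a saturated carbon with nothing to support it while it swaps one single bond for another. It expected that C1-N2 would have to be largely broken before C1 could bond usefully to C6, and that this would make the barrier very costly. The forecaster judged the carbonyl carbon C6 to be a poor partner for attack, since it thought that donation from the amino group steadies the amide and that this benefit would be given up in the product. For the geometry, the forecaster thought that moving H3 between the two oxygens should be easy, and that O8 would need H3 in order to make C6 receptive. It therefore expected O3-H3 to be stretched at the saddle point, with H3 partly to mostly handed over. The new bond C1-C6 should, in the forecaster's view, still be long there. From the advanced shift of H3 the forecaster concluded that the transition state would be late.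

Bond orders (Wiberg, IAO basis) and IAO charges are ours, at B3LYP-D3(BJ)/def2-SVP on the geometries of the RGD1 data set. The saddle point and the energies are that set's own: electronic energies at B3LYP-D3/TZVP in the gas phase, each side as the set optimised it, each molecule on its own. The set assigned the saddle point to this reaction with a trained classifier, and it reports no path followed from it at a DFT level.

The reacting atoms form a ring of six atoms at the saddle point. The carbon-carbon contact comes to mind at once, and the optimised structure has C1-C6 measuring 2.32 Å at the transition state. On that distance, the forecast of 2.20 Å for C1-C6 came out 0.12 Å too short, which counts as a hit. The bond that C1 gives up appears as C1-N2 measuring 2.37 Å. Turning to the hydrogen, the calculation finds O3-H3 measuring 1.57 Å and H3-O8 measuring 1.01 Å. The forecast of 1.30 Å for O3-H3 came out 0.27 Å too short.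

The bond orders say how far each bond has come. For the two bonds at carbon: C1-C6 stands at 37% of its change in bond order, and C1-N2 stands at 65% of its change in bond order. For the two bonds at hydrogen, O3-H3 stands at 80% of its change in bond order, and H3-O8 stands at 79% of its change in bond order. O3-H3 is further along than C1-C6 at the transition state. Over the whole set, the four forming and breaking bonds have made 65% of their change in bond order on average at the transition state. As to where the saddle point lies between the two sides, the blind forecast that the transition state would be late holds: this is a late transition state.

Now the energies. The step has a reaction energy of 36.6 kcal/mol. For the way back the data set has a reverse barrier above the separate products that comes to 41.6 kcal/mol. In the forward direction the computed result is a barrier above the separate reactants that comes to 78.2 kcal/mol. The blind forecast of 85.0 kcal/mol for the barrier came out 6.8 kcal/mol too high. A second calculation, at the more reliable ωB97M-V/def2-TZVP//B3LYP-D3(BJ)/def2-SVP and with each molecule at its lowest located minimum, gives this step a forward barrier of 86.2 kcal/mol. That calculation also gives this step a reaction energy of +32.5 kcal/mol.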